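`CC(=O)OC[C:1](=[O:4])[CH:7]=[C:6]=[O:3].[CH:8]#[CH:10]>>CC(=O)OC[c:1]1[o:4][cH:8][cH:10][c:6](=[O:3])[cH:7]1`

`CC(C)C[C:1](=[O:4])[CH:7]=[C:6]=[O:3].[CH:8]#[CH:10]>>CC(C)C[c:1]1[o:4][cH:8][cH:10][c:6](=[O:3])[cH:7]1`

The two reactions shown share their class: either one, taken from left to right as drawn, is a [4+2] cycloaddition of an alpha-oxoketene with an alkyne to a 4H-pyran-4-one.

The single change between the two structures is the group on C1: an acetoxymethyl group in the acetoxymethyl member, an isobutyl group in the isobutyl member. On the left-hand side of each reaction stand two molecules, an alpha-oxoketene and ethyne. In the alpha-oxoketene, C1 carries the group, has a double bond to O4 and is joined to C7; C7 is double-bonded to C6, which is double-bonded to O3. In ethyne, C8 and C10 share a triple bond. The right-hand side of each reaction holds one molecule, built around a six-membered ring with one oxygen atom in it. Two bonds form that the left-hand side lacks: O4-C8 and C6-C10. No bond breaks outright. Written with localised bonds, the ring shows these further changes: O4-C1 drops to a single bond, C7-C6 drops to a single bond, C1-C7 rises to a double bond, and C8-C10 becomes a double bond. The changed group sits on C1 on both sides, bonded through its methylene carbon, so it stands directly on an atom whose bonds change. On the right-hand side, C1 is the ring carbon between O4 and C7.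

The same structures, those optimised at B3LYP-D3(BJ)/def2-SVP, are used at both levels; either member's reaction energy is a difference between the separate, relaxed molecules of the two sides: right-hand side less left-hand side; gas phase and electronic energy are common to the four reaction energies; two reaction energies within 1.0 kcal/mol of each other are too close to call; otherwise the more negative one is named as the lower. At M06-2X/def2-TZVP, -56.9 kcal/mol is computed as the reaction energy of the acetoxymethyl member, -58.8 kcal/mol as that of the isobutyl member: a difference of 1.9 kcal/mol, and the isobutyl member lies lower. The acetoxymethyl member has a reaction energy of -56.4 kcal/mol at ωB97M-V/def2-TZVP, the isobutyl member one of -58.7 kcal/mol; the isobutyl member's reaction energy is the lower of the two, by 2.3 kcal/mol. The difference, the isobutyl member's reaction energy less the acetoxymethyl member's, is what a formal exchange would cost or give: the isobutyl member's reaction forwards together with the acetoxymethyl member's backwards. The shifts from M06-2X/def2-TZVP to ωB97M-V/def2-TZVP are +0.5 kcal/mol (the acetoxymethyl member) and +0.1 kcal/mol (the isobutyl member); the difference was -1.9 kcal/mol and becomes -2.3 kcal/mol: a change of 0.4 kcal/mol. From 229 reactions of this class 333 pairs were formed and counted: 0.3 kcal/mol is the median size of a difference's change, 0.5 kcal/mol that of a reaction energy's shift; in eight pairs out of ten the change is 0.6 kcal/mol or less; 214 pairs can be ranked at M06-2X/def2-TZVP, and at ωB97M-V/def2-TZVP the ranking is unchanged in 202, reversed in none and lost, as too close, in 12; this pair was itself counted. If the pair is a new one of this class, no correction is applied: the difference at M06-2X/def2-TZVP is taken over at ωB97M-V/def2-TZVP, and eight times out of ten that misses by 0.6 kcal/mol or less; in 202 of the 214 ranked pairs the lower member stays the same; single reaction energies are shifted more, but less than twice as much: 0.5 kcal/mol against 0.3 kcal/mol in the median; the counts compare one setting with the other and give no verdict on either level. This pair's own difference changes by 0.4 kcal/mol between the two settings, within the rule's 0.6 kcal/mol; at M06-2X/def2-TZVP as at ωB97M-V/def2-TZVP, the lower reaction energy belongs to the isobutyl member.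

How often such an estimate holds was counted on some computed cases of the class; for further cases it may hold less often.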